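Let us start with what is drawn on the board. One partner, `CC[C:2]#[N+:9][N-:1]C`, is a chain of three reacting atoms: C2 bears an ethyl group, N1 bears a methyl group, and N9 sits between them with the formal positive charge while N1 has the negative one. The other partner, `N#C/[CH:5]=[CH:3]/C#N`, is a trans alkene whose carbons C5 and C3 each bear one hydrogen and one cyano group. C2-C5 forms and N1-C3 forms, so a ring closes, and we arrive at `CC[C:2]1=[N:9][N:1](C)[C@H:3](C#N)[C@H:5]1C#N`.

What would one say about the energies from the structures alone? The forecaster reasoned that the two alkyl groups push up the occupied frontier orbital of the three-atom partner. It reasoned that the two cyano groups pull down the empty frontier orbital of the alkene. The forecaster concluded that the frontier gap is small, so the barrier should be low yet positive. For the reaction energy, the forecaster argued that pi bonds are traded for two sigma bonds and that the charged chain starts at high energy. It expected a ring with almost no penalty of its own and a small cost from the lost conjugation of the cyano groups, so the step should be strongly downhill.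

Now we need a convention before any energy goes on the board: barriers are counted from the separated molecules; unless something else is named they are given in electronic energy, in the gas phase, at ωB97M-V/def2-TZVP//B3LYP-D3(BJ)/def2-SVP. With that zero, we write down a barrier of -3.6 kcal/mol in electronic energy above the separated molecules at ωB97M-V/def2-TZVP//B3LYP-D3(BJ)/def2-SVP in the gas phase. On the height of the saddle point, the blind forecast of 7.0 kcal/mol for the barrier in electronic energy above the separated molecules at ωB97M-V/def2-TZVP//B3LYP-D3(BJ)/def2-SVP in the gas phase lies 10.6 kcal/mol over the calculated value. For the whole step the computed result is a -68.4 kcal/mol reaction energy in electronic energy between the separate, relaxed molecules of the two sides at ωB97M-V/def2-TZVP//B3LYP-D3(BJ)/def2-SVP in the gas phase. The blind forecast of -48.0 kcal/mol for the reaction energy in electronic energy between the separate, relaxed molecules of the two sides at ωB97M-V/def2-TZVP//B3LYP-D3(BJ)/def2-SVP in the gas phase lies 20.4 kcal/mol over the calculated value.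

From where else can we count? The two partners form a complex on their way in, and from there the same saddle point shows a barrier of 3.6 kcal/mol in electronic energy above the complex of the two partners at ωB97M-V/def2-TZVP//B3LYP-D3(BJ)/def2-SVP in the gas phase. At the level of the geometries themselves, counted from the complex of the two partners the barrier in electronic energy at B3LYP-D3(BJ)/def2-SVP in the gas phase is 9.2 kcal/mol higher than counted from the separated molecules. One caution: in a basis of this size each partner borrows the other's basis functions once the two are close, which lowers the complex and the transition state by a few kcal/mol against the separated molecules (basis-set superposition).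

Next we keep the geometries and change the level. Side by side, the barrier in electronic energy above the separated molecules in the gas phase, always with the saddle point and the minima on both sides as optimised at B3LYP-D3(BJ)/def2-SVP, comes to -6.6 kcal/mol at B3LYP-D3(BJ)/def2-SVP, -4.7 kcal/mol at M06-2X/6-311+G(d,p), -5.4 kcal/mol at M06-2X/6-31G(d), -4.5 kcal/mol at ωB97X-D/def2-SVP and -3.6 kcal/mol at ωB97M-V/def2-TZVP. Taking the shifts one at a time, in electronic energy in the gas phase, the change from B3LYP-D3(BJ)/def2-SVP to M06-2X/6-31G(d)//B3LYP-D3(BJ)/def2-SVP raises the barrier, counted from the separated molecules, by 1.2 kcal/mol. With the other basis for that functional, in electronic energy in the gas phase, the change from B3LYP-D3(BJ)/def2-SVP to M06-2X/6-311+G(d,p)//B3LYP-D3(BJ)/def2-SVP raises the barrier, counted from the separated molecules, by 1.9 kcal/mol. And as the remaining one, in electronic energy in the gas phase, the change from B3LYP-D3(BJ)/def2-SVP to ωB97X-D/def2-SVP//B3LYP-D3(BJ)/def2-SVP raises the barrier, counted from the separated molecules, by 2.0 kcal/mol.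

The media are what is left on our board. For toluene, going from the gas phase to a conductor-like polarizable continuum model of toluene at B3LYP-D3(BJ)/def2-SVP, in electronic energy, moves the barrier, counted from the separated molecules, by 0.3 kcal/mol, which counts as about the same, and going from the gas phase to the SMD (solvation model based on density) continuum model of toluene at B3LYP-D3(BJ)/def2-SVP, in electronic energy, moves the barrier, counted from the separated molecules, by 0.4 kcal/mol, which counts as about the same. For acetonitrile, going from the gas phase to a conductor-like polarizable continuum model of acetonitrile at B3LYP-D3(BJ)/def2-SVP, in electronic energy, moves the barrier, counted from the separated molecules, by 0.5 kcal/mol, which counts as about the same, and going from the gas phase to the SMD (solvation model based on density) continuum model of acetonitrile at B3LYP-D3(BJ)/def2-SVP, in electronic energy, moves the barrier, counted from the separated molecules, by 0.1 kcal/mol, which counts as about the same.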